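How high is the barrier of this step, given that one saddle point can be quoted as several different numbers?

That is a fair question, so let us take it slowly and look at what sits on the reacting atoms in `N#C[C:4]#[N+:3][O-:8].CC[C:6]#[C:7]C(=O)OC>>CC[c:6]1[c:4](C#N)[n:3][o:8][c:7]1C(=O)OC`. C4 carries a cyano group and is bonded to N3, which carries O8. In the other molecule, C6 and C7 are the two ends of the triple bond: the ethyl group sits on C6 and the ester group on C7. C4-C6 and O8-C7 are the new bonds, and they close a ring of five atoms.

As drawn, from left to right, this step is a 1,3-dipolar cycloaddition of a nitrile oxide to an alkyne.

The forecaster reasoned that the aromatic product ring should add to the energy released. The forecaster reasoned that the cyano group and the ester group would lower the frontier orbitals of both partners, and it reasoned that the orbital pairing would be imperfect. The forecaster mistook C7 for the more electrophilic alkyne carbon, which is really C6, β to the ester, and so thought that O8 should attack C7, and that this alignment would keep the barrier down. It reasoned that the linear dipole should need little distortion, which is probably mistaken, as a nitrile oxide has to bend considerably in such a cycloaddition.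

Now for the calculation. In what follows, energies are given in electronic energy at ωB97M-V/def2-TZVP//B3LYP-D3(BJ)/def2-SVP in the gas phase, unless something else is named, and a barrier is counted from the separated molecules. The saddle point lies at the top of a 14.3 kcal/mol barrier in electronic energy above the separated molecules at ωB97M-V/def2-TZVP//B3LYP-D3(BJ)/def2-SVP in the gas phase. The blind forecast of 13.0 kcal/mol for the barrier in electronic energy above the separated molecules at ωB97M-V/def2-TZVP//B3LYP-D3(BJ)/def2-SVP in the gas phase lies 1.3 kcal/mol under the calculated value and counts as a hit. The reaction as a whole comes out with a reaction energy of -87.8 kcal/mol in electronic energy between the separate, relaxed molecules of the two sides at ωB97M-V/def2-TZVP//B3LYP-D3(BJ)/def2-SVP in the gas phase. The blind forecast of -66.0 kcal/mol for the reaction energy in electronic energy between the separate, relaxed molecules of the two sides at ωB97M-V/def2-TZVP//B3LYP-D3(BJ)/def2-SVP in the gas phase lies 21.8 kcal/mol over the calculated value.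

Keep that same saddle point and change the kind of energy. With zero-point energy, the step has a 14.2 kcal/mol barrier in electronic energy with zero-point energy above the separated molecules at ωB97M-V/def2-TZVP//B3LYP-D3(BJ)/def2-SVP in the gas phase. Then comes a 13.9 kcal/mol barrier in enthalpy above the separated molecules at ωB97M-V/def2-TZVP//B3LYP-D3(BJ)/def2-SVP in the gas phase. Next in line is a 25.6 kcal/mol barrier in free energy (harmonic, 1 atm) above the separated molecules at ωB97M-V/def2-TZVP//B3LYP-D3(BJ)/def2-SVP in the gas phase.

The treatment of low modes after Grimme gives each vibration an entropy between that of a harmonic oscillator and that of a free rotor, closer to the rotor the softer the vibration, while zero-point energy and enthalpy stay harmonic. That treatment delivers a 26.1 kcal/mol barrier in free energy (low modes after Grimme, 1 atm) above the separated molecules at ωB97M-V/def2-TZVP//B3LYP-D3(BJ)/def2-SVP in the gas phase.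

The standard state is the remaining choice. For the harmonic treatment, the calculation has a 23.7 kcal/mol barrier in free energy (harmonic, 1 M) above the separated molecules at ωB97M-V/def2-TZVP//B3LYP-D3(BJ)/def2-SVP in the gas phase. For the treatment after Grimme, it has a 24.2 kcal/mol barrier in free energy (low modes after Grimme, 1 M) above the separated molecules at ωB97M-V/def2-TZVP//B3LYP-D3(BJ)/def2-SVP in the gas phase.

The last question concerns the method, with the geometries left alone. Keeping the structures of the saddle point and of the minima on both sides as B3LYP-D3(BJ)/def2-SVP gave them, the barrier in electronic energy above the separated molecules in the gas phase is 11.3 kcal/mol at B3LYP-D3(BJ)/def2-SVP, 8.8 kcal/mol at B3LYP-D3(BJ)/6-31G(d), 14.1 kcal/mol at M06-2X/6-31G(d), 14.9 kcal/mol at ωB97X-D/def2-SVP and 14.3 kcal/mol at ωB97M-V/def2-TZVP. Level by level, going from B3LYP-D3(BJ)/def2-SVP to B3LYP-D3(BJ)/6-31G(d)//B3LYP-D3(BJ)/def2-SVP, in electronic energy in the gas phase, lowers the barrier, counted from the separated molecules, by 2.4 kcal/mol. Likewise, going from B3LYP-D3(BJ)/def2-SVP to M06-2X/6-31G(d)//B3LYP-D3(BJ)/def2-SVP, in electronic energy in the gas phase, raises the barrier, counted from the separated molecules, by 2.8 kcal/mol. Going from B3LYP-D3(BJ)/def2-SVP to ωB97X-D/def2-SVP//B3LYP-D3(BJ)/def2-SVP, in electronic energy in the gas phase, raises the barrier, counted from the separated molecules, by 3.7 kcal/mol.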